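`C[CH2:1][CH2:2][NH2:9].[H]/[N:6]=[CH:7]/ON`

A methyl group sits on C1, and C1 is joined to C2, the methylene carbon that carries the amino nitrogen N9, in the step `C[CH2:1][CH2:2][NH2:9].[H]/[N:6]=[CH:7]/ON>>[NH:9]=[CH2:2].C[CH2:1][CH:7](ON)[NH2:6]`. On the other molecule, C7 carries one hydrogen and an aminooxy group attached through its oxygen, and its double bond runs to N6, which bears one hydrogen. Steps of two public data sets, computed anew, with the same pattern of forming, breaking and order-changing bonds between the same elements make up its class.

Now the molecules, for my own reference. The amine `C[CH2:1][CH2:2][NH2:9]` is propylamine: a chain of three carbons ending in an amino group, where N9 holds two hydrogens and one of them is named H9. The second molecule, `[H]/[N:6]=[CH:7]/ON`, is an imine whose carbon C7 is tied to an oxygen, with an amino group on that oxygen. Both are neutral as drawn, and so are both products.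

Bond bookkeeping: two bonds break, C2-C1 in the chain and N9-H9 on the amine nitrogen. Two bonds form, C1-C7 between the carbons of the two molecules and H9-N6 between the transferred hydrogen and the imine nitrogen. C2-N9 rises to a double bond, and C7-N6 drops to a single bond. At the saddle point the reacting atoms form a ring of six atoms: C1, C2, N9, H9, N6 and C7. No bond to the methyl group or within the aminooxy group changes.

Two molecules come out. `[CH2:2]=[NH:9]` is methanimine: C2 now bears two hydrogens and a double bond to N9, and N9 bears one hydrogen. In `C[CH2:1][CH:7]([NH2:6])ON`, C7 now bears the ethyl group through C1, the aminooxy group, one hydrogen and N6, and N6 is an amino group with two hydrogens.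

On geometries from B3LYP-D3(BJ)/def2-SVP throughout: electronic energies in the gas phase, with barriers from the separated molecules. The barrier of this step: 86.5 kcal/mol at M06-2X/def2-TZVP; 88.6 kcal/mol at ωB97M-V/def2-TZVP; the move, +2.1 kcal/mol. For that change the class's median is +1.9 kcal/mol over 88 steps computed alike; eight of ten lie between +0.4 kcal/mol and +2.6 kcal/mol; this step lies inside that span. A next step of this class computed alike: its barrier at M06-2X/def2-TZVP plus the class's median, give or take 1.5 kcal/mol, is what to expect at ωB97M-V/def2-TZVP: it held in eight of ten or more of these steps. On this step itself 86.5 kcal/mol with the median added gives 88.4 kcal/mol, 0.2 kcal/mol from the 88.6 kcal/mol at ωB97M-V/def2-TZVP: within that allowance; without the median added the miss is 2.1 kcal/mol; this step is one of the 88 steps counted.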